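The bonds that have to change can be read off the drawn step `C[N+:3](=[CH2:6])[N-:2]C(=O)C(F)(F)F.C1CC1[CH:4]=[CH2:7]>>C[N:3]1[CH2:6][C@H:4](C2CC2)[CH2:7][N:2]1C(=O)C(F)(F)F`. Two new bonds form, C6-C4 and N2-C7. C6-N3 drops to a single bond, and C4-C7 drops to a single bond as well. On the left, N3 carries a methyl group and the formal positive charge, and N2 carries the formal negative charge and the acyl group that ends in trifluoromethyl. In the alkene, C4 bears the cyclopropyl group and C7 is the methylene end. The product contains a five-membered ring with both nitrogen atoms side by side in it. The step drawn here, read from left to right, is a 1,3-dipolar cycloaddition of an azomethine imine to an alkene. The transition state of this path is exo, with cyclopropyl as the reference group.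

How high is this saddle point, and what becomes of the number when one kind of energy replaces another? Where does the path end relative to its start? For the energies that follow, unless something else is named, barriers are counted from the separated molecules and given in electronic energy, in the gas phase, at ωB97M-V/def2-TZVP//B3LYP-D3(BJ)/def2-SVP. The bare electronic energy comes first, and the saddle point stands at a 12.5 kcal/mol barrier above the separated molecules, in electronic energy at ωB97M-V/def2-TZVP//B3LYP-D3(BJ)/def2-SVP in the gas phase. Zero-point energy is the vibrational energy that a molecule keeps even in its lowest quantum state. With this term included, the same saddle point has a 13.9 kcal/mol barrier above the separated molecules, in electronic energy with zero-point energy at ωB97M-V/def2-TZVP//B3LYP-D3(BJ)/def2-SVP in the gas phase. Enthalpy is the next kind of energy, and the calculation places the saddle point at a 13.3 kcal/mol barrier above the separated molecules, in enthalpy at ωB97M-V/def2-TZVP//B3LYP-D3(BJ)/def2-SVP in the gas phase. For the functional used in the optimisation, the barrier, counted from the separated molecules, moves by 0.8 kcal/mol when enthalpy takes the place of electronic energy at B3LYP-D3(BJ)/def2-SVP in the gas phase: the two values count as about the same.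

Free energy comes next, and its harmonic form assigns the step a 27.4 kcal/mol barrier above the separated molecules, in free energy (harmonic, 1 atm) at ωB97M-V/def2-TZVP//B3LYP-D3(BJ)/def2-SVP in the gas phase. The treatment of the low modes is the following choice, and Grimme's treatment gives a 27.9 kcal/mol barrier above the separated molecules, in free energy (low modes after Grimme, 1 atm) at ωB97M-V/def2-TZVP//B3LYP-D3(BJ)/def2-SVP in the gas phase. The standard state remains. On the molar scale, the harmonic treatment yields a 25.5 kcal/mol barrier above the separated molecules, in free energy (harmonic, 1 M) at ωB97M-V/def2-TZVP//B3LYP-D3(BJ)/def2-SVP in the gas phase. Grimme's treatment on that same scale yields a 26.0 kcal/mol barrier above the separated molecules, in free energy (low modes after Grimme, 1 M) at ωB97M-V/def2-TZVP//B3LYP-D3(BJ)/def2-SVP in the gas phase.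

The path ends at the ring `CN1C[C@H](C2CC2)CN1C(=O)C(F)(F)F`. The step has a -37.3 kcal/mol reaction energy between the minima at the two ends of the path, in electronic energy at B3LYP-D3(BJ)/def2-SVP in the gas phase. The step also has a -40.8 kcal/mol reaction energy between the minima at the two ends of the path, in electronic energy at ωB97M-V/def2-TZVP//B3LYP-D3(BJ)/def2-SVP in the gas phase.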